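`N=[C:4]=[N+:8]=[CH-:2].[H][H]`

Look at the ring in which the bonds change: at the saddle point the reacting atoms Ha, C4, N8, C2 and Hb form a ring of five. You can read it straight off the two molecules, `N=[C:4]=[N+:8]=[CH-:2]` and `[H][H]`. C4 and C2 both sit on N8, one on each side, and the dihydrogen molecule bridges these two carbon ends. What has to happen? C4-Ha forms, C2-Hb forms, and Ha-Hb breaks. The result is `[H]/N=[CH:4]\[N:8]=[CH2:2]`, an open chain in which each of the two carbons carries one hydrogen that it did not have in the reactant. As drawn, the reactant has a positive formal charge on N8 and a negative one on C2, and the product has none.

Now you need an energy, and an energy always belongs to a level. For everything I quote, the level is B3LYP-D3(BJ)/def2-SVP in the gas phase and the energies are given in electronic energy, unless something else is named; a barrier is counted from the separated molecules. The saddle point and the minima on both sides were optimised there, and each other level is a single point on those structures.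

How high is the climb at the geometry's own level? The calculation finds a 5.6 kcal/mol barrier in electronic energy above the separated molecules at B3LYP-D3(BJ)/def2-SVP in the gas phase.

How does that number move when you change the level? Take the other two in turn. The next level yields a 9.6 kcal/mol barrier in electronic energy above the separated molecules at M06-2X/def2-TZVP//B3LYP-D3(BJ)/def2-SVP in the gas phase. What is the shift? Here, set against B3LYP-D3(BJ)/def2-SVP, M06-2X/def2-TZVP//B3LYP-D3(BJ)/def2-SVP raises the barrier, counted from the separated molecules, by 4.0 kcal/mol, both in electronic energy in the gas phase.

And the remaining level? There you get a 7.4 kcal/mol barrier in electronic energy above the separated molecules at ωB97M-V/def2-TZVP//B3LYP-D3(BJ)/def2-SVP in the gas phase. For the shift, set against B3LYP-D3(BJ)/def2-SVP, ωB97M-V/def2-TZVP//B3LYP-D3(BJ)/def2-SVP raises the barrier, counted from the separated molecules, by 1.8 kcal/mol, both in electronic energy in the gas phase.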